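`C[c:2]1[cH:9][cH:6][cH:7][c:1]([O:10][CH2:5][CH:8]=[CH2:12])[cH:4]1>>C[C:2]1=[CH:9][CH:6]=[CH:7][C:1](=[O:10])[C@H:4]1[CH2:12][CH:8]=[CH2:5]`

`F[c:2]1[cH:9][cH:6][cH:7][c:1]([O:10][CH2:5][CH:8]=[CH2:12])[cH:4]1>>F[C:2]1=[CH:9][CH:6]=[CH:7][C:1](=[O:10])[C@@H:4]1[CH2:12][CH:8]=[CH2:5]`

The two reactions shown share their class: either one, taken from left to right as drawn, is a Claisen-type [3,3]-sigmatropic rearrangement of an allyl vinyl or allyl aryl ether, sulfide or amine.

The methyl member and the fluoro member differ at one spot: C2 carries a methyl group in the methyl member and a fluorine atom in the fluoro member. On the left-hand side of each reaction stands a benzene ring with an allyl ether on C1: O10 is bonded to C1, the methylene carbon C5 is bonded to O10, and C8 and C12 complete the chain, with a double bond between them. On the right-hand side of each stands a six-membered carbon ring with a ketone at C1 and an allyl chain on C4, attached through C12. C4-C12 forms. O10-C5 breaks. C1-O10 rises to a double bond, and so does C5-C8, while C8-C12 drops to a single bond. In the ring, C4-C1 drops to a single bond, as do C1-C7, C2-C4 and C6-C9, while C7-C6 and C9-C2 rise to double bonds. On both sides the changed group stands on C2, next to C4, the ring carbon that carries the new bond. On the left-hand side C2 is a benzene ring carbon, two ring bonds from C1 by way of C4. On the right-hand side C2 is a carbon of the C9-C2 double bond, bonded to C4.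

The level B3LYP-D3(BJ)/def2-SVP and the gas phase are common to the four reaction energies; both reaction energies are defined alike: the difference between the reactant and the product, each at its lowest located minimum, with the left-hand side subtracted; neither kind of energy has structures of its own: structures and harmonic frequencies are those of B3LYP-D3(BJ)/def2-SVP; a difference of 1.0 kcal/mol or less is too close to call; above that, the lower reaction energy is the more negative or less positive one; free energy is meant at 298.15 K, with each molecule as an ideal gas at 1 atm.

For the reaction energy in electronic energy the calculation returns 8.8 kcal/mol for the methyl member and 8.8 kcal/mol for the fluoro member, one and the same value to the tenth: no lower member is named.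

The methyl member has a reaction energy of 9.0 kcal/mol in free energy, the fluoro member one of 7.8 kcal/mol; the difference comes to 1.2 kcal/mol, and the lower value belongs to the fluoro member.

The difference, the fluoro member's reaction energy less the methyl member's, is what a formal exchange would cost or give: the fluoro member's reaction forwards together with the methyl member's backwards.

The shifts from electronic energy to free energy are +0.2 kcal/mol (the methyl member) and -1.0 kcal/mol (the fluoro member); the difference reads 0.0 kcal/mol in electronic energy and -1.2 kcal/mol in free energy and so changes by 1.2 kcal/mol.

In this class, where 1,477 pairs of 1,515 reactions are counted, the median shift of a reaction energy is 0.7 kcal/mol in size, the median change of a difference 0.6 kcal/mol; eight in ten differences change by 1.2 kcal/mol or less; for the 1,083 pairs that can be ranked in electronic energy, the ranking in free energy is the same in 939, reversed in none and too close to call in 144; this pair is one of the pairs counted for the class.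

Looking ahead to the next pair of this class, the difference in electronic energy is kept as the estimate in free energy, with 1.2 kcal/mol either way covering eight cases out of ten; the lower member stays the lower in 939 of 1,083 pairs that can be ranked; a difference changes by 0.6 kcal/mol in the median, a reaction energy on its own shifts by 0.7 kcal/mol: more, though not twice as much; whether the harmonic treatment is right in itself, these counts do not say.

Carried over unchanged, this pair's difference would be off by 1.2 kcal/mol, within the 1.2 kcal/mol allowed; the call is too close in electronic energy; in free energy the lower reaction energy belongs to the fluoro member.

How often such an estimate holds was counted on some computed cases of the class; for further cases it may hold less often.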